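`Clc1ccc(/[CH:1]=[S+:2]/[O-:3])cc1.Cl[C:6]#[CH:9]>>Clc1ccc([C@H:1]2[S:2][O:3][CH:9]=[C:6]2Cl)cc1`

`Clc1ccc(/[CH:1]=[S+:2]/[O-:3])cc1.CS[C:6]#[CH:9]>>CS[C:6]1=[CH:9][O:3][S:2][C@H:1]1c1ccc(Cl)cc1`

As drawn, from left to right, either reaction is a 1,3-dipolar cycloaddition of a sulfine (a thiocarbonyl oxide) to an alkyne.

Common to both reactions is the sulfine: C1 carries a hydrogen and a para-chlorophenyl group and is joined by a double bond to S2, which bears the formal positive charge, and S2 is bonded to O3, which bears the formal negative charge. Common too is the triple bond C6-C9 of the alkyne, with a hydrogen on C9. In each reaction two new bonds form, C1-C6 and O3-C9, and neither drawing shows a bond that breaks outright. C1-S2 drops to a single bond, and C6-C9 becomes a double bond. The one group that is changed sits directly on C6, an atom of the new bond C1-C6: the chloro member has a chlorine atom there, and the methylthio member has a methylthio group, attached through its sulfur atom. Each product is a five-membered ring of C1, S2, O3, C9 and C6. In this ring, S2 and O3 stay bonded to each other, and C1 is a saturated carbon that keeps its hydrogen and its aryl group.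

Both media use one set of geometries, optimised in the gas phase; a barrier means, for both members, the height above the separated molecules; the numbers compared are electronic energies at B3LYP-D3(BJ)/def2-SVP; which barrier is the lower is said only for gaps over 1.0 kcal/mol. The barriers in the gas phase are 9.9 kcal/mol for the chloro member and 6.8 kcal/mol for the methylthio member; the gap is 3.1 kcal/mol, and the lower barrier is the methylthio member's. In a conductor-like polarizable continuum model of toluene the calculation gives 11.4 kcal/mol for the chloro member and 8.6 kcal/mol for the methylthio member: the methylthio member has the lower barrier, by 2.8 kcal/mol. With the change of medium the chloro member's barrier moves by +1.5 kcal/mol and the methylthio member's by +1.8 kcal/mol; with its sign, as the methylthio member's barrier less the chloro member's, the gap reads -3.1 kcal/mol and then -2.8 kcal/mol: a move of 0.3 kcal/mol. Across 562 counted pairs of 457 reactions in this class, barriers move by 1.6 kcal/mol in the median, gaps by 0.2 kcal/mol, each taken without its sign; in eight of ten pairs the gap moves by 0.5 kcal/mol at most; the order that is called in the gas phase, in 276 pairs, stands in the conductor-like model of toluene in 243, is turned round in none and is too close to call in 33; this pair is one of those counted. Turning to a further pair of the class, the gap in the gas phase stands for the gap in the conductor-like model of toluene, give or take 0.5 kcal/mol in eight cases of ten; against a gap's 0.2 kcal/mol, a barrier's own median move is 1.6 kcal/mol: twice as much or more; what is counted is what the change of medium does to a pair's gap, not the error of the continuum model. Here the gap moves by 0.3 kcal/mol, which is within the allowance of 0.5 kcal/mol; the pair's order holds: the methylthio member has the lower barrier in the gas phase and in the conductor-like model of toluene.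

How often such an estimate holds was counted on some computed cases of the class; for further cases it may hold less often.

The def2-SVP basis is too small for the bonds of oxidised sulfur. The gas-phase barriers are better taken from ωB97M-V/def2-TZVP, which on the same geometries gives 19.7 kcal/mol for the chloro member and 16.8 kcal/mol for the methylthio member.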